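What happens to the barrier when the ring on the alkyne goes from 4-chlorophenyl to pentafluorophenyl?

Start with the drawing, taken for the 4-chlorophenyl member: `O=C1CC[N+:9](=[CH2:4])[N-:6]1.Clc1ccc([C:7]#[CH:8])cc1>>O=C1CC[N:9]2[CH2:4][C:7](c3ccc(Cl)cc3)=[CH:8][N:6]12`. One partner is `[CH2:4]=[N+:9]1CCC(=O)[N-:6]1`, a five-membered ring that holds a carbonyl group and two linked nitrogens. Its methylene carbon, C4, hangs on N9, and N6 carries the formal negative charge. The other partner is `[CH:8]#[C:7]c1ccc(Cl)cc1`, a terminal alkyne with the aryl ring on C7 and a hydrogen on C8. Two bonds form, C4-C7 and N6-C8, and a new ring closes onto the old one to give `O=C1CC[N:9]2[CH2:4][C:7](c3ccc(Cl)cc3)=[CH:8][N:6]12`. The pentafluorophenyl member brings `[CH:8]#[C:7]c1c(F)c(F)c(F)c(F)c1F` to the same partner, and that ring is the whole change. The changed group sits directly on C7, an atom that gains a bond, and one atom away from C8, which gains the other.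

A chemist planning this swap has a few plain questions. How far does the barrier move? Does the bond at C7 change its length between the two members? Does the bond at C8? And where does the step end in each case?

Unless the sentence names something else, read every energy as electronic energy at ωB97M-V/def2-TZVP on geometries from B3LYP-D3(BJ)/def2-SVP in the gas phase and every barrier as measured from the separated molecules. In the calculation, going from the pentafluorophenyl member to the 4-chlorophenyl member raises the barrier in electronic energy above the separated molecules at ωB97M-V/def2-TZVP//B3LYP-D3(BJ)/def2-SVP in the gas phase by 3.0 kcal/mol, from 7.5 kcal/mol to 10.5 kcal/mol.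

Now for the two transition states, side by side. By bond order is meant the Wiberg bond order in the IAO basis, by charge the IAO charge, at B3LYP-D3(BJ)/def2-SVP. C7 carries the swapped ring. The bond to check now is the one forming there, C4-C7. C4-C7 at the transition state of the 4-chlorophenyl member, 2.27 Å, is shorter than that bond at the transition state of the pentafluorophenyl member, 2.31 Å. Then come the other new bond, at the neighbouring carbon, and the charges on the reacting atoms. The two members are about the same in the N6-C8 distance, the charge on C4, the charge on N6 and the charge on C7, all at the transition state. The remaining reacting carbon, C8, has its own numbers: the calculation has -0.15 e on C8 at the transition state of the 4-chlorophenyl member against -0.13 e on C8 at the transition state of the pentafluorophenyl member.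

How evenly do the two new bonds grow in each member? N6-C8 and C4-C7 are about equally far along at the transition state of the 4-chlorophenyl member, and N6-C8 and C4-C7 are about equally far along at the transition state of the pentafluorophenyl member. Where on the path does the saddle point sit? The transition state is early in both members.

Then comes the end of the step, with both products closed. The reaction energy in electronic energy between the separate, relaxed molecules of the two sides at ωB97M-V/def2-TZVP//B3LYP-D3(BJ)/def2-SVP in the gas phase for the 4-chlorophenyl member, -59.3 kcal/mol, is higher than that for the pentafluorophenyl member, -60.8 kcal/mol.

Does the order of the two barriers change with the level of theory? The barrier in electronic energy above the separated molecules at B3LYP-D3(BJ)/def2-SVP in the gas phase for the 4-chlorophenyl member, 6.8 kcal/mol, is higher than that for the pentafluorophenyl member, 3.2 kcal/mol.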